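`C=[C:4]1C[C:6](N)=[CH:7][NH:2]1`

C6-C4 forms and N2-C4 breaks in `C=[C:4]1C[C:6](N)=[CH:7][NH:2]1>>[H]/[N:2]=[CH:7]/[C:6]1(N)C[C:4]1=C`. In this step, as in every member of its class, a carbon-carbon bond forms, a carbon-nitrogen bond breaks, a carbon-nitrogen single bond becomes a double bond and a carbon-carbon double bond becomes a single bond; the members are steps that start from one molecule, all from two public data sets and recomputed here. Of a structure only the changing bonds, and which of them have an atom in common, decide on membership; 10 non-hydrogen atoms is the largest member's size.

The reactant is a five-membered ring with one nitrogen in it; its ring atoms are N2, C4, an unlabelled methylene carbon, C6 and C7. N2 carries one hydrogen and is bonded to C4 and C7. C4 carries an exocyclic methylene group and is bonded to the ring methylene carbon. C6 carries an amino group and is doubly bonded to C7, which carries one hydrogen. Note for later: C4 and C6 are the two neighbours of the ring methylene carbon. N2-C7 rises to a double bond. C6-C7 drops to a single bond. At the saddle point, the reacting atoms C4, C6, C7 and N2 form a ring of four atoms. New in the product is a three-membered ring of C4, C6 and the methylene carbon, with an open chain on C6 that ends at N2. C6 now bears the amino group and C7 outside that ring, C7 bears its hydrogen and the double bond to N2, N2 bears one hydrogen, and C4 bears the exocyclic methylene group on the new ring.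

The two barriers are taken from the minimum at the reactant end of the path; one level serves throughout, B3LYP-D3(BJ)/def2-SVP in the gas phase, for geometries and harmonic frequencies too; in this class one molecule passes through the saddle point. Vibrations keep half a quantum each even at absolute zero: the zero-point energy; its change on the way to the saddle point goes into the barrier. -3.6 kcal/mol: that is the correction of this step, whose barrier is 80.5 kcal/mol in electronic energy and 76.9 kcal/mol with zero-point energy. 194 steps counted for the class: a median correction of -2.3 kcal/mol, four in five between -3.1 kcal/mol and -1.6 kcal/mol; this step's correction lies under that range. With only the electronic barrier of a further step in hand: take off 2.3 kcal/mol, keep 0.8 kcal/mol as margin; at least four of five counted steps lay inside. 80.5 kcal/mol less 2.3 kcal/mol leaves 78.2 kcal/mol; computed: 76.9 kcal/mol; the gap, 1.3 kcal/mol, lies outside the margin.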